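`C/[C:4]([N:3]=[N+:2]=[N-:5])=[N:9]\c1ccc([N+](=O)[O-])cc1`

Closing the ring takes one new bond, N9-N5, between the imine nitrogen and the terminal nitrogen of the azide group; no bond breaks, and in a Kekulé drawing of the product C4-N3 rises to a double bond, and N9-C4 and N3-N2 drop to single bonds. The reactant is `C/[C:4]([N:3]=[N+:2]=[N-:5])=[N:9]\c1ccc([N+](=O)[O-])cc1`. Its carbon C4 carries three groups: a methyl group, the azide group through N3, and the imine nitrogen N9. The azide group is a chain of three nitrogen atoms, N3, N2 and N5, with a formal positive charge on N2 and a formal negative charge on N5. N9 carries a phenyl ring, and that ring has a nitro group para to the carbon attached to N9. The atoms N3, N2 and N5 carry no other substituent. The product is `C[c:4]1[n:3][n:2][n:5][n:9]1-c1ccc([N+](=O)[O-])cc1`, an isomer of the reactant: every atom of the starting molecule is still there, and nothing leaves. It holds a five-membered ring of one carbon atom and four nitrogen atoms, a tetrazole. Going round the ring, the sequence is C4, N3, N2, N5, N9 and back to C4. The methyl group ends up on C4, the ring carbon, and the nitrophenyl group ends up on N9, the ring nitrogen bonded to both C4 and N5. The nitro group stays para on the phenyl ring and keeps its own formal charges, and the formal charges of N2 and N5 are gone from the drawing of the product. The tetrazole ring and the phenyl ring are joined by a single bond from N9 to the phenyl carbon. As drawn, this reaction is an azide-tetrazole ring closure; a card of that class is counted over 31 such reactions that we have computed ourselves, each with a path that joins its two ends; all of them start from an acetimidoyl azide. A barrier counts from the minimum at the reactant end of the path; all energies are electronic, at ωB97M-V/def2-TZVP//B3LYP-D3(BJ)/def2-SVP in the gas phase. Eight of ten barriers of the card lie between 13.7 kcal/mol and 15.7 kcal/mol; the median is 15.1 kcal/mol. As an estimate for a member left out, the median of the others has a mean absolute error of 0.8 kcal/mol; for 97% of the members it lies within two kcal/mol. The card's estimate for this reaction, made without it, comes to 15.0 kcal/mol. Its calculated barrier is 15.8 kcal/mol. That lies at the upper edge of the span of the card's middle eight tenths. The estimate missed by 0.8 kcal/mol, too low; that is about as large as the card's mean error of 0.8 kcal/mol. At the saddle point, N9-N5: between 2.13 Å and 2.19 Å in eight of ten of the card's reactions, 2.16 Å by the card's estimate, 2.13 Å in the calculation. Judged by how far the bond changes have come, the transition state is early.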